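Start with me at the reactant end of the path, before any bond has started to change. Your step runs as `[OH+]=C(/[CH:1]=[CH:2]/F)/[CH:3]=[CH:8]/F>>OC1=[CH:3][C@H:8](F)[C@@H:2](F)[CH+:1]1`. As drawn, from left to right, this step is a Nazarov cyclisation.

What do you have on the left? A single cation: a ketone protonated at its oxygen, so the formal positive charge stands on that oxygen. The carbon that carries the oxygen holds two arms. One arm is C1 double-bonded to C2, and the other is C3 double-bonded to C8. The whole cation has just five carbons.

What sits on the reacting atoms? C1 and C3 are the arm carbons joined directly to the oxygen-bearing carbon, and each carries one hydrogen. C2 and C8 are the arm ends, and each carries one fluorine and one hydrogen. So the two atoms that must meet both bear fluorine.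

Now look to the right. C2-C8 forms, and that is the one new bond of this step. Count round the new ring in the product as drawn: the oxygen-bearing carbon, C3, C8, C2, C1. That makes a five-membered ring of carbons.

What becomes of the two old double bonds? C2-C1 drops to a single bond. C3-C8 drops to a single bond as well. No bond breaks outright: the chain of five carbons stays in one piece, and its two ends are tied together.

Where does the charge stand on the right, as drawn? The oxygen keeps its hydrogen, has a single bond to its carbon and holds no formal charge. That carbon is drawn with a double bond to C3, the one double bond of the ring. The formal positive charge stands on C1, which carries a hydrogen and is bonded to C2 and to the oxygen-bearing carbon.

And the two atoms that have met? C8 and C2 each hold a fluorine, a hydrogen and two ring neighbours, all by single bonds, and the product is drawn with a defined configuration at both. So the drawn change is one new bond between two fluorine-bearing carbons, with the formal charge moved from the oxygen to C1.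

How far a bond has come means the share that it has made of its change in Wiberg bond order between the path's two ends; energies are electronic, at B3LYP-D3(BJ)/def2-SVP, in the gas phase, counted from the minimum at the reactant end of the path. This step's barrier is 23.8 kcal/mol and its reaction energy +20.0 kcal/mol. At the saddle point C2-C8 measures 1.92 Å (bond order 0.50). At the saddle point the forming bond has come 58% of its way; its class, 134 steps computed alike, has a median of 40%, with eight of ten from 33% to 50%: this step lies over the upper end of that span. These steps split at their median reaction energy, -5.8 kcal/mol: the half with the lower reaction energies has its saddle points at a median of 36%, the other half at 46%: in this class the bonds have come less far at the saddle points of the steps with the lower reaction energies; this step is of the half with the higher reaction energies. Over 154 classes computed alike the classes' saddle points lie at a median of 26% in the most downhill third of the classes, by their median reaction energies (-108.0 kcal/mol to -35.0 kcal/mol), of 39% in the middle third and of 51% in the third at the uphill end (-10.0 kcal/mol to +38.3 kcal/mol); this step's class, at -5.8 kcal/mol, stands in the last third; for related steps textbooks know this direction, the more downhill the earlier the saddle point, as the Hammond postulate. Eight of ten or more of the steps of this step's class keep within 10 points of its median; allow for as much on a next step of the class; less far the lower that next step's reaction energy.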